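We start with the reactant side as drawn, inside the whole step: `CCO[C:8](=O)[CH-:9][N+:3](C)(C)[CH2:2][CH:4]=[CH2:5]>>CCO[C:8](=O)[C@H:9]([CH2:5][CH:4]=[CH2:2])[N:3](C)C`. On the left we have an ammonium nitrogen bearing two methyl groups, an allyl group and a carbanion carbon, and that carbanion carbon also holds the ethyl ester group. On the right the nitrogen is a neutral dimethylamino group, and the allyl group sits on the carbon next to the ester. C5-C9 forms and C2-N3 breaks.

In the order reactant end of the path, transition state, product end, the bonds that change have these Wiberg orders (IAO basis, at B3LYP-D3(BJ)/def2-SVP): C5-C9 0.00, 0.09, 0.97; C2-N3 0.88, 0.57, 0.00; C4-C2 1.05, 1.20, 1.96; C5-C4 1.95, 1.78, 1.03; C9-C8 1.36, 1.25, 0.93.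

C2-N3 joins the allyl methylene group to the ammonium nitrogen, and C5-C9 joins the terminal alkene carbon to the carbanion carbon; in the calculation, at the transition state C2-N3, which breaks, has gone through 35% of its change in bond order, the most among the bonds that form or break, and C5-C9, which forms, through 9%, the least.

Over the bonds that form or break (C5-C9 and C2-N3), and not over those that only change their order, the synchronicity at the transition state comes to 0.41; at 1 all of them would have gone through the same share of their change in bond order.

In the mode that belongs to the single imaginary frequency of 284i cm-1 at the transition state, C2-N3 has the largest share of the stretching of the two forming and breaking bonds: 92%.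

Atom by atom, the IAO charge, at B3LYP-D3(BJ)/def2-SVP, in e at the reactant end of the path, the transition state, the product end: C5 -0.26, -0.25, -0.24; C4 -0.12, -0.15, -0.12; C2 -0.14, -0.21, -0.30; N3 0.09, 0.05, -0.24; C9 -0.42, -0.32, -0.04; C8 0.44, 0.46, 0.49.

C9 is the carbon drawn with the negative formal charge, placed between the ammonium nitrogen and the ester carbonyl carbon, and the computed charges show that on the way to the transition state C9 has become more positive by 0.10 e: the largest such shift among the labelled atoms.

Two of the changing bonds end at C9, one to the alkene carbon and one to the ester carbonyl carbon.

The Wiberg orders of an atom's own changing bonds, summed at the reactant end of the path, then at the transition state, then at the product end: C9 (C5-C9 and C9-C8): 1.36, 1.34, 1.90, with a value at the transition state that is neither its lowest nor its highest by as much as 0.10.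

For the passage of the allyl group from nitrogen to carbon, we write on the board what the calculation gives, a 14.8 kcal/mol barrier in electronic energy above the reactant at its lowest located minimum at ωB97M-V/def2-TZVP//B3LYP-D3(BJ)/def2-SVP in the gas phase.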